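Two aryl groups sit at the reacting atoms of `Fc1c(F)c(F)c(-[c:8]2[n:7][n:1][n:2](-c3ccccc3)[n:9]2)c(F)c1F>>Fc1c(F)c(F)c([C:8]#[N+:9][N-:2]c2ccccc2)c(F)c1F.[N:7]#[N:1]`: a pentafluorophenyl group on C8 and a phenyl group on N2.

As drawn, from left to right, this step is a loss of dinitrogen from a 2,5-disubstituted tetrazole to a nitrile imine.

What does the reactant hold between these two groups? A tetrazole ring of five atoms, one carbon and four nitrogens. Going round it, C8 is bonded to N7, N7 to N1, N1 to N2, N2 to N9, and N9 back to C8. So the two substituted atoms, C8 and N2, are not neighbours: N9 stands between them on one side, and N7 and N1 on the other. N7, N1 and N9 carry no substituent, and no formal charge is drawn on any ring atom.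

What sits next to the reacting atoms beyond the ring? In the pentafluorophenyl group, fluorine stands on all five free carbons, so both carbons flanking the one bonded to C8 bear fluorine. The phenyl group on N2 carries no substituent.

Which bonds of the ring are lost? C8-N7 breaks and N2-N1 breaks. These two bonds are the ones that tie the pair N7 and N1 to the remaining ring atoms, so that pair leaves as a unit. No bond forms between atoms that were apart in the reactant.

What is new in the products? The ring is gone. C8-N9 rises to a triple bond, and N1-N7 rises to a triple bond in free dinitrogen, which bears nothing else. C8 keeps the pentafluorophenyl group, N9 now carries a formal positive charge, and N2, with its phenyl group, a formal negative charge.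

Electronic energies in the gas phase, barriers from the reactant at its lowest located minimum; both levels on geometries from B3LYP-D3(BJ)/def2-SVP.

From B3LYP-D3(BJ)/def2-SVP to B3LYP-D3(BJ)/def2-TZVP this step's barrier goes from 37.5 kcal/mol to 34.4 kcal/mol: by -3.1 kcal/mol.

That move has a median of -3.5 kcal/mol in its class (171 steps computed alike) and runs from -3.8 kcal/mol to -3.1 kcal/mol in eight of ten: this step lies at the upper edge of that span.

Add the class's median to a barrier at B3LYP-D3(BJ)/def2-SVP: in eight of ten or more of these steps the sum lay within 0.4 kcal/mol of the barrier at B3LYP-D3(BJ)/def2-TZVP; on a next step of the class allow for as much.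

On this step itself 37.5 kcal/mol with the median added gives 34.0 kcal/mol, 0.4 kcal/mol from the 34.4 kcal/mol at B3LYP-D3(BJ)/def2-TZVP: within that allowance; taken as it is, the barrier at B3LYP-D3(BJ)/def2-SVP misses that at B3LYP-D3(BJ)/def2-TZVP by 3.1 kcal/mol; this step is one of the 171 steps counted.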